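`CC(C)[S:2][O:7][CH2:6][C:8]#[C:4]CC#N`

Which groups sit on the reacting atoms? S2 carries an isopropyl group and is bonded to O7. C6 is a methylene carbon bonded to O7 and to the alkyne carbon C8. C4, the other alkyne carbon, bears a cyanomethyl group. The step as drawn is `CC(C)[S:2][O:7][CH2:6][C:8]#[C:4]CC#N>>CC(C)[S@:2](=[O:7])[C:4](CC#N)=[C:8]=[CH2:6]`.

Which bonds change? C4-S2 forms and C6-O7 breaks. In the drawing, O7-S2 rises to a double bond, and so does C8-C6, while C4-C8 drops from a triple to a double bond. The step drawn here, read from left to right, is a [2,3]-sigmatropic rearrangement of a propargylic sulfenate to an allenyl sulfoxide. At the transition state the reacting atoms form a ring of five atoms.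

Which way should the energy go? The forecaster reasoned that the sulfur-oxygen bond of the sulfoxide would be much stronger than the single bond of the sulfenate. It thought that a weak carbon-oxygen bond would be traded for a sulfur-carbon bond. It expected the change from alkyne to allene to cost some energy, and it judged that the balance would favour the product.

What should the climb look like? The forecaster reasoned that a small rotation would bring S2 within reach of C4. It assumed that the isopropyl group would leave the cyclic arrangement unimpeded. It expected the cyanomethyl group to help the sulfur engage C4 a little.

How high is the saddle point? Unless the sentence names something else, read every energy as electronic energy at ωB97M-V/def2-TZVP on geometries from B3LYP-D3(BJ)/def2-SVP in the gas phase and every barrier as measured from the reactant at its lowest located minimum. The calculation finds a 16.7 kcal/mol barrier above the reactant at its lowest located minimum, in electronic energy at ωB97M-V/def2-TZVP//B3LYP-D3(BJ)/def2-SVP in the gas phase. The blind forecast of 22.0 kcal/mol for the barrier in electronic energy above the reactant at its lowest located minimum at ωB97M-V/def2-TZVP//B3LYP-D3(BJ)/def2-SVP in the gas phase was 5.3 kcal/mol too high.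

What happens to that figure in other kinds of energy? Zero-point energy is the energy of vibration that a molecule keeps even at absolute zero. That term gives a 15.3 kcal/mol barrier above the reactant at its lowest located minimum, in electronic energy with zero-point energy at ωB97M-V/def2-TZVP//B3LYP-D3(BJ)/def2-SVP in the gas phase. Thermal terms bring a 14.9 kcal/mol barrier above the reactant at its lowest located minimum, in enthalpy at ωB97M-V/def2-TZVP//B3LYP-D3(BJ)/def2-SVP in the gas phase. The harmonic treatment of all modes yields a 16.3 kcal/mol barrier above the reactant at its lowest located minimum, in free energy (harmonic, 1 atm) at ωB97M-V/def2-TZVP//B3LYP-D3(BJ)/def2-SVP in the gas phase. The low modes treated apart yield a 15.8 kcal/mol barrier above the reactant at its lowest located minimum, in free energy (low modes after Grimme, 1 atm) at ωB97M-V/def2-TZVP//B3LYP-D3(BJ)/def2-SVP in the gas phase. A change of standard state leaves two values: a 16.3 kcal/mol barrier above the reactant at its lowest located minimum, in free energy (harmonic, 1 M) at ωB97M-V/def2-TZVP//B3LYP-D3(BJ)/def2-SVP in the gas phase and a 15.8 kcal/mol barrier above the reactant at its lowest located minimum, in free energy (low modes after Grimme, 1 M) at ωB97M-V/def2-TZVP//B3LYP-D3(BJ)/def2-SVP in the gas phase.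

From where is the climb counted? The minimum at the reactant end of the path is a second starting point. From it the step has a 16.3 kcal/mol barrier above the minimum at the reactant end of the path, in electronic energy at ωB97M-V/def2-TZVP//B3LYP-D3(BJ)/def2-SVP in the gas phase.

Where does the step lead? The reaction comes to a -7.3 kcal/mol reaction energy between the reactant and the product, each at its lowest located minimum, in electronic energy at ωB97M-V/def2-TZVP//B3LYP-D3(BJ)/def2-SVP in the gas phase. The path shows a -5.6 kcal/mol reaction energy between the minima at the two ends of the path, in electronic energy at ωB97M-V/def2-TZVP//B3LYP-D3(BJ)/def2-SVP in the gas phase. The path also carries a 2.9 kcal/mol reaction energy between the minima at the two ends of the path, in electronic energy at B3LYP-D3(BJ)/def2-SVP in the gas phase. The blind forecast of -20.0 kcal/mol for the reaction energy in electronic energy between the reactant and the product, each at its lowest located minimum at ωB97M-V/def2-TZVP//B3LYP-D3(BJ)/def2-SVP in the gas phase was 12.7 kcal/mol too low.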